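In `c1ccc([C:8]#[N+:1][CH2-:6])cc1.C[C:2]#[C:3]c1ccoc1>>C[C:2]1=[C:3](c2ccoc2)[CH2:6][N:1]=[C:8]1c1ccccc1` the bonds that have to be made are C8-C2 and C6-C3, and as drawn none has to be broken. As drawn, from left to right, this step is a 1,3-dipolar cycloaddition of a nitrile ylide to an alkyne.

What does the ylide bring to the reacting atoms? The nitrile ylide `c1ccc([C:8]#[N+:1][CH2-:6])cc1` holds a chain of three atoms: C8, N1 and C6. C8 carries the phenyl group and no hydrogen. N1 stands in the middle of the chain, bears the formal positive charge and has no substituent of its own. C6 is a methylene end with two hydrogens, and it bears the formal negative charge. The two ends of the chain, C8 and C6, are the atoms that take up the new bonds.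

What does the alkyne bring? In `C[C:2]#[C:3]c1ccoc1` the triple bond C2-C3 stands between two substituted carbons. C2 carries a methyl group and C3 carries a furan ring. The furan is joined through a ring carbon that has no bond to the ring oxygen. Neither C2 nor C3 has a hydrogen.

Which atom meets which? C8-C2 forms between the carbon with the phenyl group and the carbon with the methyl group. C6-C3 forms between the methylene carbon and the carbon with the furan ring.

What stands at the end of the step? The product `C[C:2]1=[C:3](c2ccoc2)[CH2:6][N:1]=[C:8]1c1ccccc1` has a closed ring and carries no formal charge. Read around that ring, the atoms run C2, C3, C6, N1, C8 and back to C2. The ring is five-membered and holds one nitrogen.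

What becomes of the bonds already present? C2-C3 is drawn triple in the alkyne and double in the product, and C8-N1 is drawn triple in the ylide and double in the product. C6-N1 is drawn single on both sides of the arrow.

And the groups? C8 keeps its phenyl group, C2 its methyl group and C3 its furan ring. C6 keeps its two hydrogens and is now a methylene group within the ring, bonded to N1 and C3.

A bond's progress is the share made of its change in Wiberg bond order from end to end of the path; the energies, electronic, in the gas phase, at B3LYP-D3(BJ)/def2-SVP, count from the complex of the two partners.

15.6 kcal/mol up to the saddle point, -82.5 kcal/mol from end to end of the path.

The saddle point has C8-C2 at 2.40 Å (bond order 0.23) and C6-C3 at 2.49 Å (bond order 0.19).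

The 94 steps of its class, computed alike, have a median of 18% for how far the two forming bonds have come at the saddle point, and eight of ten lie between 15% and 20%; here it is 20% on the mean: this step lies at the upper edge of that span, within a point of its end.

Halved at the median of their reaction energies, -88.7 kcal/mol, these steps show a median of 17% at the saddle points of the more downhill half and of 19% in the other half: in this class the bonds have come less far at the saddle points of the more downhill steps; this step is of the less downhill half.

Its class beside two others computed alike, in the order of their median reaction energies; each gives that median and the median of how far the bonds have come at the saddle points: this step's class, 94 steps: -88.7 kcal/mol, 18%; a concerted [3,3] rearrangement of an O-allylic thiono compound to the S-allylic thiolo compound, 61 steps: -10.7 kcal/mol, 43%; a loss of dihydrogen from a five-membered ring (a 1,4-elimination across the ring), 163 steps: +9.1 kcal/mol, 47%.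

Eight of ten or more of the steps of this step's class keep within 3 points of its median; allow for as much on a next step of the class; less far the more downhill that next step is.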